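The bonds to be made and broken are named by the atom labels of the reaction as drawn: `C=C[C:3]#[N+:9][O-:8].COC[CH:1]=[S:4]>>C=C[C:3]1=[N:9][O:8][C@H:1](COC)[S:4]1`. As drawn, from left to right, this step is a 1,3-dipolar cycloaddition of a nitrile oxide to a thiocarbonyl group. Two molecules stand on the left. One is `C=C[C:3]#[N+:9][O-:8]`, a nitrile oxide: C3 carries a vinyl group and is triply bonded to N9, which bears a formal positive charge, and N9 is singly bonded to O8, which bears a formal negative charge. The other is `COC[CH:1]=[S:4]`, a thioaldehyde: C1 carries one hydrogen and a methoxymethyl group and is doubly bonded to S4. One molecule stands on the right, `C=C[C:3]1=[N:9][O:8][C@H:1](COC)[S:4]1`, a five-membered ring of C3, N9, O8, C1 and S4. Two bonds form: C3-S4 joins the nitrile carbon to sulfur, and O8-C1 joins the oxide oxygen to the thiocarbonyl carbon. No atom pair of the reactants is parted. The triple bond C3-N9 is a double bond in the ring, and S4-C1 drops to a single bond. The formal charges on N9 and O8 are gone. C1 is a stereocentre in the product, drawn as one enantiomer, and holds hydrogen, the methoxymethyl group, O8 and S4. By reaction energy is meant the difference between the separate, relaxed molecules of the two sides; one set of geometries, optimised at B3LYP-D3(BJ)/def2-SVP, serves both levels; electronic energies in the gas phase are used throughout. This step's reaction energy reads -44.1 kcal/mol at B3LYP-D3(BJ)/def2-SVP and -41.6 kcal/mol at B3LYP-D3(BJ)/def2-TZVP: a shift of +2.5 kcal/mol. Within the class, over 71 counted steps, the same change of level shifts the reaction energy by +2.3 kcal/mol in the median, by +1.0 kcal/mol to +3.2 kcal/mol in eight of ten; among those counted, this step lies inside that span. For a further step in this class, add 2.3 kcal/mol to its reaction energy at B3LYP-D3(BJ)/def2-SVP to estimate the one at B3LYP-D3(BJ)/def2-TZVP, give or take 1.3 kcal/mol, as far as that span reaches from the median; the margin is on the shift between the two levels alone, not on how accurate either level is. On this step: -44.1 kcal/mol plus 2.3 kcal/mol gives -41.8 kcal/mol, against -41.6 kcal/mol at B3LYP-D3(BJ)/def2-TZVP, 0.2 kcal/mol away, inside the margin.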